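In the six-membered ring of `O=[S@@:3]1[CH2:6][CH:4]=[CH:8][C@H:9](c2ccncc2)[O:2]1`, C9 carries a pyridyl group and the ring oxygen O2, and its neighbour C8 is joined to C4 by a double bond. At the other end of the ring, the methylene carbon C6 is bonded to the sulfur S3, which also bears an exocyclic oxygen. The step as drawn is `O=[S@@:3]1[CH2:6][CH:4]=[CH:8][C@H:9](c2ccncc2)[O:2]1>>O=[S:3]=[O:2].c1cc(/[CH:9]=[CH:8]\[CH:4]=[CH2:6])ccn1`. C6-S3 and C9-O2 break, and C4-C8 drops to a single bond. C6-C4 rises to a double bond. C8-C9 rises to a double bond. O2-S3 rises to a double bond in the departing sulfur dioxide. The step drawn here, read from left to right, is a retro-hetero-Diels-Alder loss of sulfur dioxide from a sultine to a diene. At the exo transition state, the reacting atoms form a ring of six atoms.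

The forecaster reasoned that both breaking bonds were weak, polar single bonds. It reasoned that sulfur dioxide would gain a great deal of stabilization on leaving as a free molecule. The pyridyl group on C9 was taken to stabilize partial positive character there while the carbon-oxygen bond stretches, but that is probably mistaken, since this group, attached para to its nitrogen, is electron-withdrawing. It should also extend the conjugation of the new diene. Both effects were expected to lower the barrier and the final energy. The forecaster reasoned that two broken bonds would be repaid by one pi bond, the sulfur dioxide stabilization and the diene conjugation. The electronic balance was expected to be slightly uphill.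

Energies are given in electronic energy at ωB97M-V/def2-TZVP//B3LYP-D3(BJ)/def2-SVP in the gas phase, unless something else is named, and a barrier is counted from the reactant at its lowest located minimum. For the exo saddle point, the calculation gives a barrier in electronic energy above the reactant at its lowest located minimum at ωB97M-V/def2-TZVP//B3LYP-D3(BJ)/def2-SVP in the gas phase that comes to 28.1 kcal/mol. The blind forecast of 25.0 kcal/mol for the barrier in electronic energy above the reactant at its lowest located minimum at ωB97M-V/def2-TZVP//B3LYP-D3(BJ)/def2-SVP in the gas phase lies 3.1 kcal/mol under the calculated value.

The same saddle point can be quoted in several kinds of energy. With zero-point energy included, the calculation arrives at a barrier in electronic energy with zero-point energy above the reactant at its lowest located minimum at ωB97M-V/def2-TZVP//B3LYP-D3(BJ)/def2-SVP in the gas phase that comes to 26.3 kcal/mol. Enthalpy brings a barrier in enthalpy above the reactant at its lowest located minimum at ωB97M-V/def2-TZVP//B3LYP-D3(BJ)/def2-SVP in the gas phase that comes to 26.5 kcal/mol. The free energy of activation is the free-energy difference between the saddle point and the reactant, the quantity that enters the rate constant in transition-state theory. The harmonic treatment yields a barrier in free energy (harmonic, 1 atm) above the reactant at its lowest located minimum at ωB97M-V/def2-TZVP//B3LYP-D3(BJ)/def2-SVP in the gas phase that comes to 26.3 kcal/mol. Treating the low modes after Grimme yields a barrier in free energy (low modes after Grimme, 1 atm) above the reactant at its lowest located minimum at ωB97M-V/def2-TZVP//B3LYP-D3(BJ)/def2-SVP in the gas phase that comes to 26.2 kcal/mol. A change of standard state leads to a barrier in free energy (harmonic, 1 M) above the reactant at its lowest located minimum at ωB97M-V/def2-TZVP//B3LYP-D3(BJ)/def2-SVP in the gas phase that comes to 26.3 kcal/mol, and the Grimme treatment on that standard state leads to a barrier in free energy (low modes after Grimme, 1 M) above the reactant at its lowest located minimum at ωB97M-V/def2-TZVP//B3LYP-D3(BJ)/def2-SVP in the gas phase that comes to 26.2 kcal/mol. Going from electronic energy to free energy (harmonic, 1 M) at B3LYP-D3(BJ)/def2-SVP in the gas phase lowers the barrier, counted from the reactant at its lowest located minimum, by 1.8 kcal/mol.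

The count can also start elsewhere. From the end of the path itself, the climb is a barrier in electronic energy above the minimum at the reactant end of the path at ωB97M-V/def2-TZVP//B3LYP-D3(BJ)/def2-SVP in the gas phase that comes to 24.9 kcal/mol.

The path ends with a 3.7 kcal/mol reaction energy in electronic energy between the minima at the two ends of the path at ωB97M-V/def2-TZVP//B3LYP-D3(BJ)/def2-SVP in the gas phase. The geometry functional gives a 6.0 kcal/mol reaction energy in electronic energy between the minima at the two ends of the path at B3LYP-D3(BJ)/def2-SVP in the gas phase. The separated molecules show a 7.3 kcal/mol reaction energy in electronic energy between the separate, relaxed molecules of the two sides at ωB97M-V/def2-TZVP//B3LYP-D3(BJ)/def2-SVP in the gas phase. The blind forecast of 3.0 kcal/mol for the reaction energy in electronic energy between the separate, relaxed molecules of the two sides at ωB97M-V/def2-TZVP//B3LYP-D3(BJ)/def2-SVP in the gas phase lies 4.3 kcal/mol under the calculated value.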